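What is the barrier of the step `N#CC[C:9]1=[CH:2][C@H:4](c2ccccc2)[S:7](=O)(=O)[CH2:1]1>>N#CC[C:9](/[CH:2]=[CH:4]/c1ccccc1)=[CH2:1].O=[S:7]=O`, and how does the quoted number depend on the starting point of the count and on the level of theory?

The reactant is a five-membered ring. S7 carries two oxygens and is bonded to C1 and C4. C4 bears the phenyl group and one hydrogen, and C1 is a methylene carbon. C9 lies next to C1, bears the cyanomethyl group and is double-bonded to C2, which in turn is bonded to C4.

As drawn, from left to right, this step is a cheletropic loss of sulfur dioxide from a 3-sulfolene to a diene.

C4-S7 and C1-S7 break, C2-C9 drops to a single bond, and C4-C2 and C9-C1 rise to double bonds.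

From these structures one would expect both carbon-sulfur bonds to break in one event, with no intermediate needed. The forecaster reasoned that the phenyl group on C4 should lower the barrier relative to an unsubstituted ring, since the developing pi system at C4 would be delocalised. The cyanomethyl group on C9 should have only a small influence. The forecaster thought that the release of stable, closed-shell sulfur dioxide should also keep the barrier down. For the overall energy, the forecaster reasoned that trading carbon-sulfur bonds for carbon-carbon pi bonds should cost energy. The entropy gained on release would not appear in an electronic energy. Conjugation of the diene with the phenyl ring should offset part of the cost.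

For the energies that now answer the question, energies are given in electronic energy at ωB97M-V/def2-TZVP//B3LYP-D3(BJ)/def2-SVP in the gas phase, unless something else is named, and a barrier is counted from the reactant at its lowest located minimum.

The saddle point lies at a barrier in electronic energy above the reactant at its lowest located minimum at ωB97M-V/def2-TZVP//B3LYP-D3(BJ)/def2-SVP in the gas phase that comes to 29.1 kcal/mol.

The blind forecast of 31.0 kcal/mol for the barrier in electronic energy above the reactant at its lowest located minimum at ωB97M-V/def2-TZVP//B3LYP-D3(BJ)/def2-SVP in the gas phase lies 1.9 kcal/mol over the calculated value and counts as a hit.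

A second starting point is the minimum where the path itself begins, and the count from there yields a barrier in electronic energy above the minimum at the reactant end of the path at ωB97M-V/def2-TZVP//B3LYP-D3(BJ)/def2-SVP in the gas phase that comes to 29.1 kcal/mol.

The next variable is the level of theory. With the saddle point and the minima on both sides kept as optimised at B3LYP-D3(BJ)/def2-SVP, the barrier in electronic energy above the reactant at its lowest located minimum in the gas phase comes to 15.5 kcal/mol at B3LYP-D3(BJ)/def2-SVP, 17.2 kcal/mol at B3LYP-D3(BJ)/6-31G(d), 23.8 kcal/mol at M06-2X/6-311+G(d,p), 28.2 kcal/mol at ωB97X-D/def2-TZVP and 29.1 kcal/mol at ωB97M-V/def2-TZVP.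

The first comparison stays within one functional: in electronic energy in the gas phase, the change from B3LYP-D3(BJ)/def2-SVP to B3LYP-D3(BJ)/6-31G(d)//B3LYP-D3(BJ)/def2-SVP raises the barrier, counted from the reactant at its lowest located minimum, by 1.7 kcal/mol. With a different functional, in electronic energy in the gas phase, the change from B3LYP-D3(BJ)/def2-SVP to M06-2X/6-311+G(d,p)//B3LYP-D3(BJ)/def2-SVP raises the barrier, counted from the reactant at its lowest located minimum, by 8.3 kcal/mol. For the third comparison, in electronic energy in the gas phase, the change from B3LYP-D3(BJ)/def2-SVP to ωB97X-D/def2-TZVP//B3LYP-D3(BJ)/def2-SVP raises the barrier, counted from the reactant at its lowest located minimum, by 12.7 kcal/mol.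

The remaining question is where the step leads.

The path ends with a reaction energy of 10.9 kcal/mol in electronic energy between the minima at the two ends of the path at ωB97M-V/def2-TZVP//B3LYP-D3(BJ)/def2-SVP in the gas phase.

The same two minima have a reaction energy of -2.2 kcal/mol in electronic energy between the minima at the two ends of the path at B3LYP-D3(BJ)/def2-SVP in the gas phase.

Separating the products brings a reaction energy of 13.3 kcal/mol in electronic energy between the separate, relaxed molecules of the two sides at ωB97M-V/def2-TZVP//B3LYP-D3(BJ)/def2-SVP in the gas phase.

The blind forecast of 14.0 kcal/mol for the reaction energy in electronic energy between the separate, relaxed molecules of the two sides at ωB97M-V/def2-TZVP//B3LYP-D3(BJ)/def2-SVP in the gas phase lies 0.7 kcal/mol over the calculated value and counts as a hit.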